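A: Look at what sits on the reacting atoms in `C[Se@@:7](=[O:5])[C:9]1([CH3:8])CCC1>>C[Se:7][OH:5].C1C[C:9](=[CH2:8])C1`. Se7 carries a methyl group and the doubly bonded O5, and its third bond runs to C9. C9 is a carbon of a four-membered ring and bears a methyl group of its own, C8. H8 is one of the hydrogens on C8.

B: What links O5 to H8, and what has to change between them?

A: They are linked through Se7, C9 and C8. Going from left to right, H8-O5 forms, H8-C8 breaks and C9-Se7 breaks, while C8-C9 rises to a double bond and Se7-O5 drops to a single bond.

A: The step drawn here, read from left to right, is a selenoxide syn elimination.

B: Where was the geometry found?

A: The saddle point and the minima on both sides were optimised at B3LYP-D3(BJ)/def2-SVP, in the gas phase. Every other level is a single point on those geometries.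

B: Then the open questions are plain. How high is the barrier at each level, what is the reaction energy, and how large is each shift against the level of the geometry?

A: Start with the geometry's own level. The setting, unless another is named: electronic energy, B3LYP-D3(BJ)/def2-SVP, the gas phase, with a barrier measured from the reactant at its lowest located minimum.

B: And the barrier in that setting?

A: The calculation gives a barrier that comes to 21.0 kcal/mol in electronic energy above the reactant at its lowest located minimum at B3LYP-D3(BJ)/def2-SVP in the gas phase.

B: What lies between the two sides, with each molecule relaxed alone?

A: Between them lies a 6.8 kcal/mol reaction energy in electronic energy between the separate, relaxed molecules of the two sides at B3LYP-D3(BJ)/def2-SVP in the gas phase.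

B: Now the same functional with another basis set.

A: That level is B3LYP-D3(BJ)/6-31G(d). For the saddle point, the single points yield a barrier that comes to 23.3 kcal/mol in electronic energy above the reactant at its lowest located minimum at B3LYP-D3(BJ)/6-31G(d)//B3LYP-D3(BJ)/def2-SVP in the gas phase. In electronic energy in the gas phase, the change from B3LYP-D3(BJ)/def2-SVP to B3LYP-D3(BJ)/6-31G(d)//B3LYP-D3(BJ)/def2-SVP raises the barrier, counted from the reactant at its lowest located minimum, by 2.3 kcal/mol.

B: And the reaction energy with that basis set?

A: It comes out as a 9.8 kcal/mol reaction energy in electronic energy between the separate, relaxed molecules of the two sides at B3LYP-D3(BJ)/6-31G(d)//B3LYP-D3(BJ)/def2-SVP in the gas phase.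

B: Next, another functional with another basis set, M06-2X/def2-TZVP. What stands at the saddle point?

A: Those single points yield a barrier that comes to 28.2 kcal/mol in electronic energy above the reactant at its lowest located minimum at M06-2X/def2-TZVP//B3LYP-D3(BJ)/def2-SVP in the gas phase.

B: What is the shift against the level of the geometry?

A: In electronic energy in the gas phase, the change from B3LYP-D3(BJ)/def2-SVP to M06-2X/def2-TZVP//B3LYP-D3(BJ)/def2-SVP raises the barrier, counted from the reactant at its lowest located minimum, by 7.2 kcal/mol.

B: And the reaction energy?

A: For the two sides, the single points yield a 5.9 kcal/mol reaction energy in electronic energy between the separate, relaxed molecules of the two sides at M06-2X/def2-TZVP//B3LYP-D3(BJ)/def2-SVP in the gas phase.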